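`O=[C:8]([CH:5]=[N+:2]=[N-:3])[CH2:9]Cc1ccccc1`

The bonds to make and break, C9-C5, C9-C8 and C5-N2, stand in this reaction: `O=[C:8]([CH:5]=[N+:2]=[N-:3])[CH2:9]Cc1ccccc1>>[N:3]#[N:2].O=[C:8]=[CH:5][CH2:9]Cc1ccccc1`. The step drawn here, read from left to right, is a Wolff rearrangement. The reactant, `O=[C:8]([CH:5]=[N+:2]=[N-:3])[CH2:9]Cc1ccccc1`, is a diazo ketone. Its carbonyl carbon C8 carries the oxygen and two carbon neighbours. One neighbour is C5, a carbon with one hydrogen that is doubly bonded to N2. N2 bears the formal positive charge and is doubly bonded to the terminal N3, which bears the formal negative charge. The other neighbour of C8 is C9, a methylene carbon. C9 carries a second methylene group, and that group carries a phenyl ring, a six-membered ring drawn the same on both sides of the arrow. The chain from C9 to the phenyl ring keeps all its atoms and its bonds. One molecule goes in, and two come out. At the diazo end, C5-N2 breaks, and the two nitrogens leave as dinitrogen, `[N:3]#[N:2]`, in which N2-N3 is a triple bond and neither nitrogen is charged. At the other end, C9-C8 breaks and C9-C5 forms, so the methylene carbon C9 and its chain now stand on C5 where they stood on C8. C8-C5 rises to a double bond. The other product, `O=[C:8]=[CH:5][CH2:9]Cc1ccccc1`, is a ketene: C8 now bears the oxygen and C5 by two double bonds and nothing else, and C5 bears its hydrogen and C9. Geometries from B3LYP-D3(BJ)/def2-SVP; on them electronic energies in the gas phase, barriers from the reactant at its lowest located minimum. This step's barrier reads 38.9 kcal/mol at M06-2X/def2-TZVP and 35.2 kcal/mol at ωB97M-V/def2-TZVP, a move by -3.7 kcal/mol. Among the 104 steps of its class computed alike the median move is -4.0 kcal/mol; between -4.3 kcal/mol and -3.7 kcal/mol lie eight of ten: this step lies at the upper edge of that span. For a next step of this class computed alike: add the class's median to the barrier at M06-2X/def2-TZVP and allow for 0.3 kcal/mol: in eight of ten or more of these steps the sum lay that near the barrier at ωB97M-V/def2-TZVP. This step's own sum, 34.9 kcal/mol, misses its barrier at ωB97M-V/def2-TZVP by 0.3 kcal/mol: within the allowance; with nothing added the two barriers lie 3.7 kcal/mol apart; this step is one of the 104 steps counted.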